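The bonds to make and break, read off `C/[N:2]=[N+:1](\C)[N-:9]C(=O)C(F)(F)F.C[C:4](CC#N)=[CH2:7]>>C[N:2]1[N:1](C)[N:9](C(=O)C(F)(F)F)[CH2:7][C@@:4]1(C)CC#N`: N2-C4 and N9-C7 are new, N2-N1 drops to a single bond, C4-C7 drops to a single bond, and no bond breaks outright.

The step drawn here, read from left to right, is a 1,3-dipolar cycloaddition of an azimine to an alkene.

The azimine is `C/[N:2]=[N+:1](\C)[N-:9]C(=O)C(F)(F)F`, a chain of three nitrogens: N2, N1 and N9. N2 is an end nitrogen carrying a methyl group, and it is double-bonded to N1. N1 is the middle nitrogen; it carries the second methyl group and the formal positive charge. N9, the other end, is singly bonded to N1, holds the formal negative charge and carries the trifluoroacetyl group through its carbonyl carbon.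

The alkene is `[CH2:7]=[C:4](C)CC#N`, with a terminal double bond between C7 and C4. C7 is a methylene end with two hydrogens, and C4 carries a methyl group and a cyanomethyl group. The pairing of ends as drawn joins N2 to the substituted carbon C4 and N9, the acylated end, to the methylene carbon C7. The cyano group and the trifluoroacetyl carbonyl take no part in the bond changes as drawn.

The product `C[N:1]1[N:9](C(=O)C(F)(F)F)[CH2:7][C@@:4](C)(CC#N)[N:2]1C` is a five-membered ring of N2, N1, N9, C7 and C4, and it has no formal charges. C4 now bears N2, C7, its methyl group and its cyanomethyl group, four different substituents, and it is a stereocentre, drawn as one configuration. Each of the three ring nitrogens now has three single bonds.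

The geometries come from B3LYP-D3(BJ)/def2-SVP; the barriers, electronic energies in the gas phase, count from the separated molecules. This step's numbers are for its endo transition state.

This step's barrier reads 15.5 kcal/mol at B3LYP/def2-SVP and 4.2 kcal/mol at B3LYP-D3(BJ)/def2-SVP, a move by -11.3 kcal/mol.

That move has a median of -10.3 kcal/mol in its class (154 steps computed alike) and runs from -11.6 kcal/mol to -8.5 kcal/mol in eight of ten: this step lies inside that span.

Add the class's median to a barrier at B3LYP/def2-SVP: in eight of ten or more of these steps the sum lay within 1.8 kcal/mol of the barrier at B3LYP-D3(BJ)/def2-SVP; on a next step of the class allow for as much.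

For this step the sum is 5.2 kcal/mol and the barrier at B3LYP-D3(BJ)/def2-SVP 4.2 kcal/mol: 1.0 kcal/mol apart, within the allowance. On the same geometries the more reliable ωB97M-V/def2-TZVP gives this step a barrier of 13.4 kcal/mol.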